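Here is the step, and as you read it, start with what sits on its reacting atoms: `[Cl:4][C:1][Cl:8].CC(C)C(C)(C)[C:9]#[CH:2]>>CC(C)C(C)(C)[C:9]1=[CH:2][C@:1]1([Cl:4])[Cl:8]`. As drawn, from left to right, this step is an addition of a singlet carbene to an alkyne (a cyclopropene forms). What do you find on the left? One molecule is dichlorocarbene, `[Cl:4][C:1][Cl:8]`, where C1 carries Cl4 and Cl8 and no other atom. The other molecule is a terminal alkyne, `[CH:2]#[C:9]C(C)(C)C(C)C`, with C2 and C9 joined by a triple bond. What sits on those two carbons? C2 bears one hydrogen. C9 bears a branched alkyl group, and the carbon of that group attached to C9 holds two methyl groups and an isopropyl group. And what do you find on the right? There you have a single molecule, `CC(C)C(C)(C)[C:9]1=[CH:2][C:1]1([Cl:4])[Cl:8]`, with a three-membered ring. Which bonds are new? C1-C2 forms and C1-C9 forms, and you can see that both of them run to the carbene carbon. Is any pair of atoms parted? No: C2-C9 is a triple bond on the left and a double bond on the right. Now count the neighbours of C1 on the right: Cl4, Cl8, C2 and C9, four in all. The comparison is of electronic energies in the gas phase; reaction energies are differences between the separate, relaxed molecules of the two sides; both levels are run on one set of geometries, from B3LYP-D3(BJ)/def2-SVP. This step's reaction energy reads -67.8 kcal/mol at B3LYP/def2-SVP and -75.5 kcal/mol at B3LYP-D3(BJ)/def2-SVP, a shift of -7.7 kcal/mol. Within the class, over 239 counted steps, the shift has its median at -4.7 kcal/mol; -7.8 kcal/mol to -3.3 kcal/mol holds eight of ten; among those counted, this step lies inside that span. With a further step of this class in hand, the reaction energy at B3LYP-D3(BJ)/def2-SVP is estimated as the one at B3LYP/def2-SVP less 4.7 kcal/mol, usually to within 3.1 kcal/mol, that span's farthest reach from its median; what the margin covers is the shift's spread among the counted steps, not the error of either level. This step by the rule: -67.8 kcal/mol less 4.7 kcal/mol comes to -72.5 kcal/mol, against -75.5 kcal/mol at B3LYP-D3(BJ)/def2-SVP, 3.0 kcal/mol away, inside the margin.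

How often such an estimate holds was counted on some computed cases of the class; for further cases it may hold less often.

For steps of this kind the more reliable ωB97M-V/def2-TZVP puts the reaction energy about 6 kcal/mol higher than B3LYP-D3(BJ)/def2-SVP does, which would make it about -70 kcal/mol for this step.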